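`COC(=O)[C:5]1=[C:4](c2ccccn2)[C@H:6]2O[C@@H:9]1[CH:1]=[CH:7]2`

A: C6-C7 and C9-C1 are the two bonds that break in `COC(=O)[C:5]1=[C:4](c2ccccn2)[C@H:6]2O[C@@H:9]1[CH:1]=[CH:7]2>>COC(=O)[c:5]1[c:4](-c2ccccn2)[cH:6]o[cH:9]1.[CH:7]#[CH:1]`, and no bond forms.

B: Then where does the rest of the change go?

A: Into bonds that are already there. Read the reactant first. C6 and C9 are bridgehead carbons, and one oxygen bridges them. C6 is also bonded to C4 and C7, and C9 to C5 and C1. C4 and C5 share a double bond. C4 carries a pyridine ring, joined through the carbon next to its nitrogen, and C5 carries the methyl ester group. C1 and C7 share the other double bond.

B: Which rings does that make?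

A: C4, C5, C9, C1, C7 and C6 form a six-membered ring. The oxygen bridge divides it into two five-membered rings, one holding C4 and C5, the other holding C1 and C7.

B: Which of those two survives?

A: The one with C4 and C5. C6, C4, C5, C9 and the oxygen are the five ring atoms of the furan `COC(=O)c1cocc1-c1ccccn1`.

B: What becomes of its bonds?

A: In the Kekulé drawing of the furan, C6-C4 rises to a double bond, C5-C9 rises to a double bond, and C4-C5 drops to a single bond.

B: And the two carbons outside that ring?

A: C1 and C7 leave as acetylene, `[CH:7]#[CH:1]`, where C1-C7 is a triple bond.

B: Do any hydrogens move?

A: C1, C6, C7 and C9 each carry one hydrogen on both sides of the arrow. The pyridine ring stays on C4, the ester group stays on C5, and the oxygen stays bonded to C6 and C9.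

B: How high is the saddle point between the bicycle and those two products?

A: No structure was relaxed in a solvent: each number there rests on single points at the gas-phase geometries and is set against the gas phase; energies are electronic, at B3LYP-D3(BJ)/def2-SVP, the barrier counted from the minimum at the reactant end of the path; 0.5 kcal/mol or less counts as about the same. The calculation finds a barrier of 38.5 kcal/mol in the gas phase for this loss of acetylene.

B: The conductor-like model raises the barrier by 0.2 kcal/mol in acetonitrile and raises it by 0.1 kcal/mol in toluene: both count as about the same as in the gas phase.

A: SMD raises the barrier by 1.2 kcal/mol in acetonitrile and raises it by 1.5 kcal/mol in toluene.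

B: Between the conductor-like model and SMD the barrier differs most for toluene: by 1.4 kcal/mol, SMD's being the higher.

A: Charges are IAO charges. The labelled atoms are six carbons as drawn, namely the bridgeheads C6 and C9, the ring carbons C4 and C5 that bear the two substituents, and the alkene carbons C1 and C7; at them C6-C7 and C9-C1 break, C6-C4 and C5-C9 rise to double bonds, C4-C5 drops to a single bond, and C1-C7 becomes a triple bond.

B: The labelled atoms bear about as much charge, whatever its sign, at the transition state as at the reactant end of the path. In every 100 steps computed alike whose labelled atoms bear about as much charge, signs aside, at the transition state, acetonitrile in the conductor-like model lowers the barrier in 48, raises it in 17 and leaves it about the same in 35: this step belongs to the 35 with about the same barrier; in SMD acetonitrile raises this step's barrier.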